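The forecaster thought of the sulfur atom at once on seeing the step `C[S:1]Cc1ccco1.CC(C)[CH2:8][Br:5]>>CC(C)[CH2:8][S@@+:1](C)Cc1ccco1.[Br-:5]`. It reasoned that a neutral sulfur would be a soft, polarizable attacker and a good match for a carbon-bromine bond.

What do the drawn molecules hold?

The step drawn here, read from left to right, is a bimolecular alkylation of a sulfide by an alkyl halide to a sulfonium salt.

Partner A is `C[S:1]Cc1ccco1`, which bears S1, and partner B is `CC(C)[CH2:8][Br:5]`, which bears Br5 and C8. In partner A, S1 carries a methyl group and a methylene group that joins it to a furan ring. In partner B, C8 is a methylene end that carries Br5 and is bonded to a carbon with two methyl groups. S1-C8 forms and C8-Br5 breaks. On the product side S1 has three carbon neighbours and a positive formal charge, and Br5 stands alone as bromide with a negative one.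

How long should the two bonds be at the transition state? The forecaster reasoned that C8-Br5 would be stretched beyond its normal length. It argued that the large sulfur would keep S1-C8 long at that point. It pictured the two lengths as close to each other.

What look should that structure have? The forecaster reasoned that bond forming and bond breaking would be balanced, so the transition state should be central.

How high should the climb be? The forecaster guessed that the furan ring would have only a small direct effect on sulfur. It reasoned that the two methyl groups beside C8 would obstruct the path of sulfur to the back of C8. It concluded that this branching should push the barrier up.

Now to the calculation, and to the path itself. It locates a saddle point with a single imaginary frequency of 325i cm-1. Along the path the bonds change in one stage.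

What are the lengths? In partner B the bond to bromine shows C8-Br5 at 1.99 Å at the reactant end of the path. The path then brings C8-Br5 at 2.55 Å at the transition state. The forecast of 2.48 Å for C8-Br5 is 0.07 Å shorter than the calculated value and counts as a hit.

The new bond to sulfur settles at S1-C8 at 1.84 Å at the product end of the path. The saddle point shows S1-C8 at 2.60 Å at the transition state. The forecast of 2.45 Å for S1-C8 is 0.15 Å shorter than the calculated value and counts as a hit.

The look of the saddle point comes next, and for that the bond orders are of Wiberg's kind, in the IAO basis and the charges are IAO charges, at B3LYP-D3(BJ)/ma-def2-SVP (with p functions on hydrogen). The two bonds show an S1-C8 bond order of 0.32 at the transition state and a C8-Br5 bond order of 0.46. S1-C8 has covered 33% of the way to its product bond order, and C8-Br5 has covered 53% of the way to its product bond order. On average the two forming and breaking bonds stand at 43% of their change in bond order. The pair shows a synchronicity of 0.77 at the transition state. S1-C8 makes up 54% of the stretching of the two forming and breaking bonds in the imaginary mode, and C8-Br5 makes up 46% of the stretching of the two forming and breaking bonds in the imaginary mode. The blind forecast that the transition state would be central holds: the transition state is central.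

Where do the charges stand? Sulfur carries 0.04 e on S1 at the reactant end of the path, and then 0.22 e on S1 at the transition state. The reacting carbon carries -0.23 e on C8 at the reactant end of the path, and then -0.10 e on C8 at the transition state. Bromine carries -0.15 e on Br5 at the reactant end of the path, and then -0.65 e on Br5 at the transition state.

What does it take to reach this structure? Energies are given in electronic energy at ωB97M-V/def2-TZVP//B3LYP-D3(BJ)/ma-def2-SVP (with p functions on hydrogen) in a conductor-like polarizable continuum model of acetonitrile, unless something else is named, and a barrier is counted from the separated molecules; the geometries were optimised in that medium too. The 0.2 kcal/mol of electronic energy to distort partner A, the 24.1 kcal/mol of electronic energy to distort partner B and the electronic interaction energy of -12.3 kcal/mol between them add up to the barrier of 12.0 kcal/mol in electronic energy above the separated molecules at B3LYP-D3(BJ)/ma-def2-SVP (with p functions on hydrogen) in a conductor-like polarizable continuum model of acetonitrile. The electronic distortion energy of partner B at B3LYP-D3(BJ)/ma-def2-SVP (with p functions on hydrogen) in a conductor-like polarizable continuum model of acetonitrile, 24.1 kcal/mol, is larger than that of partner A, 0.2 kcal/mol.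

The continuum enters next. Going from the gas phase to a conductor-like polarizable continuum model of acetonitrile at B3LYP-D3(BJ)/ma-def2-SVP (with p functions on hydrogen), both on the geometries optimised in a conductor-like polarizable continuum model of acetonitrile, in electronic energy, lowers the barrier, counted from the separated molecules, by 7.3 kcal/mol. With a second medium, going from the gas phase to a conductor-like polarizable continuum model of dichloromethane at B3LYP-D3(BJ)/ma-def2-SVP (with p functions on hydrogen), both on the geometries optimised in a conductor-like polarizable continuum model of acetonitrile, in electronic energy, lowers the barrier, counted from the separated molecules, by 6.5 kcal/mol. With a third, going from the gas phase to a conductor-like polarizable continuum model of water at B3LYP-D3(BJ)/ma-def2-SVP (with p functions on hydrogen), both on the geometries optimised in a conductor-like polarizable continuum model of acetonitrile, in electronic energy, lowers the barrier, counted from the separated molecules, by 7.5 kcal/mol.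

Across the whole step the calculation has a reaction energy of -6.6 kcal/mol in electronic energy between the separate, relaxed molecules of the two sides at ωB97M-V/def2-TZVP//B3LYP-D3(BJ)/ma-def2-SVP (with p functions on hydrogen) in a conductor-like polarizable continuum model of acetonitrile.

How high, then, is the barrier across the methods? On the geometries optimised at B3LYP-D3(BJ)/ma-def2-SVP (with p functions on hydrogen), the saddle point's and those of the minima on both sides, the barrier in electronic energy above the separated molecules in a conductor-like polarizable continuum model of acetonitrile comes to 12.0 kcal/mol at B3LYP-D3(BJ)/ma-def2-SVP (with p functions on hydrogen), 19.9 kcal/mol at M06-2X/def2-TZVP, 16.5 kcal/mol at PBE0-D3(BJ)/def2-TZVP, 19.7 kcal/mol at ωB97X-D/def2-TZVP and 18.9 kcal/mol at ωB97M-V/def2-TZVP. The blind forecast of 27.0 kcal/mol for the barrier in electronic energy above the separated molecules at ωB97M-V/def2-TZVP//B3LYP-D3(BJ)/ma-def2-SVP (with p functions on hydrogen) in a conductor-like polarizable continuum model of acetonitrile lies 8.1 kcal/mol over the calculated value.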